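How high is the barrier when this aryl radical closes its ring? I write the step out: `[C@H]1(c2c3c4c(cccc4)n(CC)c3c[c:7]c2N(C[CH:4]=[CH2:6])C(=O)CS1)c1ccc(cc1)Br>>c1cc2c3c4c5[c:7]([CH2:6][CH:4]CN5C(CS[C@@H]4c4ccc(Br)cc4)=O)cc3n(CC)c2cc1`. I read the left side. C7 is the aromatic carbon that carries the radical. One of its ring neighbours bears a nitrogen. That nitrogen holds a carbonyl group and an allyl chain: a methylene, then C4, then the terminal carbon C6. C4 and C6 are double bonded. C6 carries two hydrogens. C4 carries one hydrogen and the chain back to the nitrogen. On the right side C7 is bonded to C6. So one bond forms, C6-C7. C6-C4 drops to a single bond, and the radical sits on C4. The new ring runs through C7, its nitrogen-bearing neighbour, the nitrogen, the methylene, C4 and C6. As drawn, the step is a six-membered ring closure by an aryl radical onto an allyl group.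

Two questions now. How close are C6 and C7 in the transition state? And how long is C6-C4 there? I take the reactant as my reference: it has C6-C4 of length 1.32 Å in the path's first minimum. For the saddle point, I find C6-C7 at 2.36 Å in the transition structure, with C6-C4 of length 1.34 Å at the saddle point. In the closed ring I read a C6-C7 distance of 1.51 Å at the product end, with a C6-C4 separation of 1.49 Å in the path's last minimum.

How high is the climb to that saddle point? On energies: gas-phase free energy (1 atm, 298 K, low modes treated after Grimme) is meant, measured from the reactant-side minimum. Behind the energies and coordinates stands a neural network potential, OrbMol v2. I get a barrier that comes to 4.1 kcal/mol. And where does the step finish? I write down a reaction energy of -38.4 kcal/mol between the two end minima. A single starting conformer underlies the barrier. The potential approximates ωB97M-V with def2-TZVPD.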